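`NN[CH:7]=[O:9].O=[CH:6][NH2:3]`

Six atoms make up the ring in which the bonds change at the saddle point: C7, H6, C6, N3, H3 and O9. As a synthetic chemist, I read the step as a hand-over of two hydrogens. `[NH2:3][CH:6]=O` gives up H6 from its carbon and H3 from its nitrogen, and `NN[CH:7]=[O:9]` takes both across its carbonyl group. H6 goes to the carbon and H3 to the oxygen. On the drawn structures, C7-H6 forms and O9-H3 forms; C6-H6 breaks and N3-H3 breaks. C7-O9 drops to a single bond and N3-C6 rises to a double bond. The nitrogen-nitrogen bond of the first molecule stands as drawn on both sides. What comes out is `NNCO` and `N=C=O`.

The saddle point and the minima on both sides were optimised at B3LYP-D3(BJ)/def2-SVP, and every other level here is a single point on those same geometries. Two questions are open. How high is the barrier to this hand-over, and what is the energy balance between the two sides? A third question comes behind them: how far do those numbers differ from level to level?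

What follows is electronic energy at B3LYP-D3(BJ)/def2-SVP in the gas phase wherever nothing else is named, with each barrier counted from the separated molecules. Handing the two hydrogens across takes a barrier in electronic energy above the separated molecules at B3LYP-D3(BJ)/def2-SVP in the gas phase that comes to 42.0 kcal/mol. The balance between the two sides is a reaction energy of 19.6 kcal/mol in electronic energy between the separate, relaxed molecules of the two sides at B3LYP-D3(BJ)/def2-SVP in the gas phase.

Now the same structures go to another level. What does the hand-over cost there? The calculation assigns the step a barrier in electronic energy above the separated molecules at M06-2X/def2-TZVP//B3LYP-D3(BJ)/def2-SVP in the gas phase that comes to 48.4 kcal/mol. For the two sides, the balance is a reaction energy of 13.9 kcal/mol in electronic energy between the separate, relaxed molecules of the two sides at M06-2X/def2-TZVP//B3LYP-D3(BJ)/def2-SVP in the gas phase. Set against the level of the geometries, in electronic energy in the gas phase, the change from B3LYP-D3(BJ)/def2-SVP to M06-2X/def2-TZVP//B3LYP-D3(BJ)/def2-SVP raises the barrier, counted from the separated molecules, by 6.4 kcal/mol.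

The last stop for these structures is one more level. Here the step carries a barrier in electronic energy above the separated molecules at ωB97M-V/def2-TZVP//B3LYP-D3(BJ)/def2-SVP in the gas phase that comes to 50.6 kcal/mol. The two sides stand at a reaction energy of 15.6 kcal/mol in electronic energy between the separate, relaxed molecules of the two sides at ωB97M-V/def2-TZVP//B3LYP-D3(BJ)/def2-SVP in the gas phase. Against the level of the geometries once more, in electronic energy in the gas phase, the change from B3LYP-D3(BJ)/def2-SVP to ωB97M-V/def2-TZVP//B3LYP-D3(BJ)/def2-SVP raises the barrier, counted from the separated molecules, by 8.6 kcal/mol.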